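`COC(=O)c1ccc([C:5]#[N+:3][CH-:6][C:9](C)=[CH2:1])cc1>>COC(=O)c1ccc([C:5]2=[N:3][CH:6]=[C:9](C)[CH2:1]2)cc1`

`COC[C:5]#[N+:3][CH-:6][C:9](C)=[CH2:1]>>COC[C:5]1=[N:3][CH:6]=[C:9](C)[CH2:1]1`

One class holds both reactions shown: taken from left to right as drawn, either one is a 1,5-electrocyclisation of a C-vinyl nitrile ylide.

One change separates the two structures: the group on C5, a para-substituted benzene ring in the 4-(methoxycarbonyl)phenyl member and a short ether chain in the methoxymethyl member. For both members the left-hand side is an open chain. C5 is triple-bonded to N3, which carries a formal positive charge. N3 is bonded to C6, a carbon with one hydrogen and a formal negative charge. C6 is bonded to C9, which bears a methyl group and is double-bonded to the terminal methylene carbon C1. The right-hand side is a neutral five-membered ring with one nitrogen in it. Going round that ring, the atoms are C5, N3, C6, C9 and C1. The new bond is C5-C1, which closes the ring. C6-C9 rises to a double bond, and C9-C1 drops to a single bond. C5-N3 is drawn triple on the left and double on the right. No bond is lost outright. The varied group sits directly on C5 on both sides, so it stands on an atom whose bonds change. In the 4-(methoxycarbonyl)phenyl member a ring carbon is attached to C5, and the ester group lies further off, at the para position of that ring. In the methoxymethyl member a methylene carbon is attached to C5, and the ether oxygen is the next atom along.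

The reaction energies compared come from the single level B3LYP-D3(BJ)/def2-SVP, for the gas phase; reaction energies are ranked with their signs, the more negative being the lower, and not ranked at 1.0 kcal/mol or less apart; reactants and products keep the structures optimised at B3LYP-D3(BJ)/def2-SVP, where their harmonic frequencies are computed as well; for both members the reaction energy is taken between the reactant and the product, each at its lowest located minimum, right-hand side less left-hand side; free energy is meant at 298.15 K, with each molecule as an ideal gas at 1 atm. In electronic energy the reaction energy of the 4-(methoxycarbonyl)phenyl member is -43.3 kcal/mol and that of the methoxymethyl member -40.4 kcal/mol; the two differ by 2.9 kcal/mol, with the 4-(methoxycarbonyl)phenyl member the lower. Taken in free energy, the reaction energy is -39.4 kcal/mol in the 4-(methoxycarbonyl)phenyl member's case and -37.3 kcal/mol in the methoxymethyl member's: the 4-(methoxycarbonyl)phenyl member is lower in reaction energy by 2.1 kcal/mol. Run the methoxymethyl member's reaction forwards and the 4-(methoxycarbonyl)phenyl member's backwards, on paper: the energy of that exchange is the methoxymethyl member's reaction energy less the 4-(methoxycarbonyl)phenyl member's. The 4-(methoxycarbonyl)phenyl member's reaction energy shifts by +3.9 kcal/mol between electronic energy and free energy; the methoxymethyl member's shifts by +3.1 kcal/mol: the difference goes from +2.9 kcal/mol to +2.1 kcal/mol, a change of 0.8 kcal/mol. In this class, where 112 pairs of 98 reactions are counted, a pair's difference changes by a median of 0.6 kcal/mol, against 3.9 kcal/mol for a reaction energy alone, both as sizes; in eight pairs out of ten the change is 1.1 kcal/mol or less; a lower member is named in electronic energy in 81 pairs; in free energy that member stays lower in 78, gives way in none, and the call is too close in 3; this pair was itself counted. On a further pair from this class, no correction is applied: the difference in electronic energy is taken over in free energy, and eight times out of ten that misses by 1.1 kcal/mol or less; of the 81 ranked pairs the ranking survives in 78; single reaction energies are shifted at least twice as much, 3.9 kcal/mol against 0.6 kcal/mol in the median; what is measured is the change of the kind of energy, not the error of the harmonic treatment. This pair's own difference changes by 0.8 kcal/mol between the two settings, within the rule's 1.1 kcal/mol; the ranking is the same both times: the 4-(methoxycarbonyl)phenyl member lies lower in electronic energy and in free energy.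

How often such an estimate holds was counted on some computed cases of the class; for further cases it may hold less often.

B3LYP-D3(BJ)/def2-SVP puts the electronic reaction energies too high: on the same geometries ωB97M-V/def2-TZVP gives -51.0 kcal/mol for the 4-(methoxycarbonyl)phenyl member and -48.6 kcal/mol for the methoxymethyl member.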